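Which bonds change in this step, and what sits at the atoms that react?

Let us take it patiently, from the step as drawn: `CC(C)C[C:6]1=[CH:7][C@@H:9](C)[O:1][C:5](=O)[CH2:2]1>>CC(C)C[C:6](/[CH:7]=[CH:9]/C)=[CH2:2].O=[C:5]=[O:1]`.

As drawn, from left to right, this step is a retro-hetero-Diels-Alder loss of carbon dioxide from a 3,6-dihydro-2-pyranone to a diene.

Start with the groups on the reacting atoms of the left side. C9 carries a methyl group and one hydrogen, and it is a stereocentre with its configuration drawn. C6 carries an isobutyl group. C5 carries a carbonyl oxygen outside the ring and is also bonded to the ring oxygen O1. C2 is a methylene carbon with two hydrogens, lying between C5 and C6.

The left side is one molecule, a six-membered ring of five carbons and one oxygen. The right side has two molecules. One is carbon dioxide, built from C5, O1 and the carbonyl oxygen. The other is an open-chain diene. C2 is its methylene end, and C9 is a ring-free alkene carbon with its methyl group drawn trans across the C7-C9 double bond. The stereocentre at C9 is gone on the right.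

Two bonds break: C2-C5 and C9-O1. Between atoms that were apart on the left, no new bond appears. C2-C6 rises to a double bond. C7-C9 rises to a double bond. O1-C5 rises to a double bond. C6-C7 drops to a single bond.

Throughout this class one molecule becomes two; the geometries, the harmonic frequencies and the energies all come from one level, B3LYP-D3(BJ)/def2-SVP in the gas phase; each reaction energy is the difference between the separate, relaxed molecules of the two sides: what the product side has, less what the reactant side has. A correction of -3.6 kcal/mol leads from this step's reaction energy of 4.3 kcal/mol in electronic energy to 0.7 kcal/mol with zero-point energy. The correction is a change in zero-point energy, the energy that every vibration keeps even at absolute zero: where one molecule splits, some of its vibrations turn into translation and rotation of the two parts, which takes from the product side's zero-point energy. Across all classes, over 8,144 computed steps in which one molecule becomes two (none larger than 24 non-hydrogen atoms), the corrections centre on a median of -3.8 kcal/mol, with four in five between -5.0 kcal/mol and -2.4 kcal/mol; for a step whose class is not counted, that gives: electronic reaction energy less 3.8 kcal/mol, margin 1.4 kcal/mol. Among 492 counted steps of this class the median correction is -3.6 kcal/mol; -3.9 kcal/mol to -3.3 kcal/mol holds four in five; this step's own correction lies inside that range. The reaction energy with zero-point energy of a further step of this class is estimated by its electronic reaction energy less 3.6 kcal/mol, the margin being 0.3 kcal/mol (how far that range reaches from its median); a margin here is on the correction alone, not on the reaction energy's own accuracy. For this step the coarser estimate is 0.5 kcal/mol, the computed value 0.7 kcal/mol: 0.2 kcal/mol away, inside the coarser rule's margin of 1.4 kcal/mol. The class's rule on this step: 4.3 kcal/mol less 3.6 kcal/mol gives 0.7 kcal/mol, which is the computed value to the tenth; here the class's rule comes nearer.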